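A: Start with the drawn structures: `CC(=O)CCc1ccc(C(C)(C)[OH:5])c(=O)cc1C.CN(C)c1cc[n+:8]([C:3](C)=O)cc1.CC(=O)[O-:9]>>CC(=O)CCc1ccc(C(C)(C)[O:5][C:3](C)=O)c(=O)cc1C.CC(=O)[OH:9].CN(C)c1cc[n:8]cc1`. The substrate carries a tertiary hydroxyl group, O5-H5. The acetyl dimethylaminopyridinium has its acetyl carbon C3 on the ring nitrogen N8 and bears the positive charge. The acetate bears the negative charge on O9.

B: Which bonds change?

A: O5-C3 forms, H5-O9 forms, C3-N8 breaks and O5-H5 breaks. What happens here is an acyl transfer from an acyl pyridinium ion to an alcohol, with a carboxylate taking the proton.

B: What could be foreseen from the drawing?

A: The forecaster was given the structures, the changing bonds, the method and the questions, but no number. The forecaster reasoned that the acetyl carbon should be strongly electrophilic. It reasoned that acetate should be a capable base with O5 partly bonded to C3. The forecaster expected these features to ease the step.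

B: And what should oppose them?

A: The forecaster expected the methyl groups and the ring at the carbinol centre to hinder the approach to C3. It expected the ion pair to need some reorganising as well. The forecaster judged that electrostatic attraction should assist the step even so.

B: Where should the proton sit at the highest point?

A: The forecaster pictured H5 in flight between O5 and O9. It expected O5 to resemble an acidic oxonium. It expected acetate to pull the proton to about the midpoint. The forecaster reasoned that the two distances should be nearly equal. It expected H5 slightly nearer acetate because the charge on the attacking oxygen should favour release.

B: How high is the barrier in the calculation?

A: Behind both geometries and energies stands OrbMol v2, a neural network potential. The potential was trained to match ωB97M-V/def2-TZVPD. A small network taught on like steps at the potential's target DFT level adjusted the electronic energies and left the geometries unchanged. The zero is the minimum at the start of the path, in gas-phase electronic energy; in that minimum the molecules lie together as one complex. The computation gives an 11.1 kcal/mol barrier. The blind guess of 13.0 kcal/mol for the barrier ended up 1.9 kcal/mol too high. The barrier starts from one conformer and arrangement of the partners, and a lower one may exist.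

B: And the overall energy change?

A: This step has an energy of reaction of -17.0 kcal/mol from one end of the path to the other, the products lying together as one complex.

B: What does the saddle point look like around C3?

A: GFN2-xTB yielded the Wiberg bond orders. The computed structure shows O5-C3 with a bond order of 0.37 in the transition state and C3-N8 with a bond order of 0.81. In length, the new bond appears as O5-C3 measuring 1.93 Å at the transition state, set against O5-C3 measuring 1.36 Å at the path's end. The bond to the ring nitrogen appears as C3-N8 measuring 1.54 Å at the saddle, set against C3-N8 measuring 1.44 Å at the reactant end.

B: And the bonds to H5?

A: The computed structure has H5-O9 with a bond order of 0.49 in the transition state and O5-H5 with a bond order of 0.33. On the acetate side, the lengths are H5-O9 measuring 0.98 Å at the product end and H5-O9 measuring 1.16 Å in the transition state. The guess of 1.20 Å for H5-O9 lay 0.04 Å too long.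

B: And on the side of O5?

A: Here the lengths are O5-H5 measuring 0.99 Å at the start of the path and O5-H5 measuring 1.27 Å at the saddle. The forecast of 1.23 Å for O5-H5 turned out 0.04 Å too short. Electronic energies contain no zero-point energy, and a hydrogen moves in this step. The path ends with the pyridine off the carbon, and a shallow adduct in between cannot be ruled out at the reference level.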